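Start with the two structures as drawn. The diene `F[C:9]([CH:7]=[CH2:1])=[CH2:2]` has two methylene ends, C1 and C2. C2 is attached to C9, the carbon that bears the fluorine; C1 is attached to C7, which bears only hydrogen. The partner `C[C:5]1=[CH:3]CCC1=O` is a five-membered ring ketone with its double bond between C3 and C5. C5 bears the methyl group and sits next to the carbonyl carbon; C3 bears a hydrogen and sits one position further from the carbonyl group.

Each diene end can go to either alkene carbon. In the meta pairing the new bonds are C1-C3 and C2-C5, as in `F[C:9]([CH:7]=[CH2:1])=[CH2:2].C[C:5]1=[CH:3]CCC1=O>>C[C@:5]12C(=O)CC[C@H:3]1[CH2:1][CH:7]=[C:9](F)[CH2:2]2`. In the para pairing the new bonds are C1-C5 and C2-C3, giving `C[C@@:5]12[CH2:1][CH:7]=[C:9](F)[CH2:2][C@@H:3]1CCC2=O` or its mirror-related partner `C[C@:5]12[CH2:1][CH:7]=[C:9](F)[CH2:2][C@H:3]1CCC2=O`. In every case C7-C9 rises to a double bond, while C1-C7, C9-C2 and C3-C5 each become single bonds in the product. The reacting atoms form a ring of six at the transition state, and each pairing comes in an endo and an exo version. That makes four paths: endo meta, exo para, exo meta, endo para.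

What is open? Do the two new bonds close evenly, or does one carbon of the enone get its bond sooner? Does it matter which diene end arrives there? How high is each barrier, and how wide is the spread?

Take the endo meta path. Its saddle point shows 2.07 Å for C1-C3 and 2.44 Å for C2-C5 at the transition state of the endo meta path. For what comes next, the bond orders are of Wiberg's kind, in the IAO basis, at B3LYP-D3(BJ)/def2-SVP. By that count C1-C3 has made 46% of its change in bond order at the transition state of the endo meta path, and C2-C5 has made 26% of its change in bond order. On the sequence, C1-C3 is further along than C2-C5 at the transition state of the endo meta path.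

Now the exo para path, where the new bonds are C2-C3 and C1-C5. The optimised structure has 2.40 Å for C1-C5 and 2.12 Å for C2-C3 at the transition state of the exo para path; C2-C3 has made 45% of its change in bond order, and C1-C5 has made 29% of its change in bond order.

For the exo meta path, C1-C3 at the transition state of the exo meta path, 2.11 Å, is shorter than C2-C5, 2.40 Å. There C1-C3 has made 44% of its change in bond order at the transition state of the exo meta path, and C2-C5 has made 28% of its change in bond order.

In the endo para path, C1-C5 at the transition state of the endo para path, 2.43 Å, is longer than C2-C3, 2.09 Å, and at the transition state of the endo para path, C2-C3 is further along than C1-C5. As for where the saddle points sit along the way, the transition state is early in all four paths.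

Now the heights. A word on conventions: energies are given in electronic energy at ωB97M-V/def2-TZVP//B3LYP-D3(BJ)/def2-SVP in the gas phase, unless something else is named, and a barrier is counted from the separated molecules. The endo meta path has a 22.6 kcal/mol barrier in electronic energy above the separated molecules at ωB97M-V/def2-TZVP//B3LYP-D3(BJ)/def2-SVP in the gas phase on the endo meta path. For the two exo routes, the barrier in electronic energy above the separated molecules at ωB97M-V/def2-TZVP//B3LYP-D3(BJ)/def2-SVP in the gas phase on the exo para path, 23.6 kcal/mol, and that on the exo meta path, 23.6 kcal/mol, are about the same. The endo para path comes to a 22.1 kcal/mol barrier in electronic energy above the separated molecules at ωB97M-V/def2-TZVP//B3LYP-D3(BJ)/def2-SVP in the gas phase on the endo para path. Across the four the calculation finds a range of 1.5 kcal/mol between the lowest and the highest value of the barrier in electronic energy above the separated molecules at ωB97M-V/def2-TZVP//B3LYP-D3(BJ)/def2-SVP in the gas phase in the series. Within the para pairing, from the endo para path to the exo para path the barrier in electronic energy above the separated molecules at ωB97M-V/def2-TZVP//B3LYP-D3(BJ)/def2-SVP in the gas phase goes up by 1.5 kcal/mol, from 22.1 kcal/mol to 23.6 kcal/mol.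

What about the product side? In rising order of the reaction energy in electronic energy between the separate, relaxed molecules of the two sides at ωB97M-V/def2-TZVP//B3LYP-D3(BJ)/def2-SVP in the gas phase: the endo para path, -40.2 kcal/mol, and the exo para path, -40.2 kcal/mol, and the endo meta path, -40.0 kcal/mol, and the exo meta path, -40.0 kcal/mol, about the same.

That leaves the two endo routes, which differ in which diene end goes to C3. Computed side by side, the barrier in electronic energy above the separated molecules at ωB97M-V/def2-TZVP//B3LYP-D3(BJ)/def2-SVP in the gas phase of the endo para path and that of the endo meta path lie 0.5 kcal/mol apart, which counts as about the same. As a verdict, the endo para path and the endo meta path lie too close to name a winner.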